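`CS[c:4]1o[cH:5][cH:9][cH:8]1.Clc1ccccc1[CH:6]=[O:7]`

A: How much does the barrier of this step differ from one level of theory to the next?

B: The bonds to look at are C5-C6 and C4-O7, and this is the reaction as drawn: `CS[c:4]1o[cH:5][cH:9][cH:8]1.Clc1ccccc1[CH:6]=[O:7]>>CS[C@:4]12O[C@H:5]([CH:9]=[CH:8]1)[C@@H:6](c1ccccc1Cl)[O:7]2`. Both of these bonds form in this step. C4 carries the methylthio group in the five-membered ring of `CS[c:4]1[cH:8][cH:9][cH:5]o1`, and C6 is the carbonyl carbon of `[O:7]=[CH:6]c1ccccc1Cl`, with O7 as its oxygen. C6-O7 drops to a single bond. C4 and C5 are the two ring carbons joined to the ring oxygen, so each end of the ring gets a new partner: C5 takes C6, and C4 takes O7. In the ring, C9-C8 rises to a double bond, while C5-C9 and C8-C4 drop to single bonds. The step drawn here, read from left to right, is a hetero-Diels-Alder reaction of a diene with a heterodienophile. At the saddle point the reacting atoms form a ring of six atoms, and the shape is exo.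

The saddle point and the minima on both sides were optimised at B3LYP-D3(BJ)/def2-SVP, and each other level in this answer is a single point on those structures. Two questions are open. How high is the barrier at each level? And how far does each value lie from the one at the level of the geometry?

The level is B3LYP-D3(BJ)/def2-SVP in the gas phase, the energies are given in electronic energy and a barrier is counted from the separated molecules, unless something else is named. The calculation arrives at a barrier of 19.3 kcal/mol above the separated molecules, in electronic energy at B3LYP-D3(BJ)/def2-SVP in the gas phase. The single points begin with a barrier of 27.2 kcal/mol above the separated molecules, in electronic energy at B3LYP/6-31G(d)//B3LYP-D3(BJ)/def2-SVP in the gas phase. Next stands a barrier of 15.3 kcal/mol above the separated molecules, in electronic energy at PBE0-D3(BJ)/def2-SVP//B3LYP-D3(BJ)/def2-SVP in the gas phase. Then come two single points that share a functional and differ in basis set. One of them gives a barrier of 19.9 kcal/mol above the separated molecules, in electronic energy at M06-2X/6-311+G(d,p)//B3LYP-D3(BJ)/def2-SVP in the gas phase. The other gives a barrier of 22.4 kcal/mol above the separated molecules, in electronic energy at M06-2X/def2-TZVP//B3LYP-D3(BJ)/def2-SVP in the gas phase. The final single point gives a barrier of 24.1 kcal/mol above the separated molecules, in electronic energy at ωB97X-D/def2-TZVP//B3LYP-D3(BJ)/def2-SVP in the gas phase.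

Now the far end of the step: what separates the two sides in energy at each level? For the level of the geometry, the computed value is a reaction energy that comes to 5.3 kcal/mol between the separate, relaxed molecules of the two sides, in electronic energy at B3LYP-D3(BJ)/def2-SVP in the gas phase. The single points, in their order, begin with a reaction energy that comes to 12.4 kcal/mol between the separate, relaxed molecules of the two sides, in electronic energy at B3LYP/6-31G(d)//B3LYP-D3(BJ)/def2-SVP in the gas phase. Next stands a reaction energy that comes to -2.4 kcal/mol between the separate, relaxed molecules of the two sides, in electronic energy at PBE0-D3(BJ)/def2-SVP//B3LYP-D3(BJ)/def2-SVP in the gas phase. The pair that shares a functional has a reaction energy that comes to 0.2 kcal/mol between the separate, relaxed molecules of the two sides, in electronic energy at M06-2X/6-311+G(d,p)//B3LYP-D3(BJ)/def2-SVP in the gas phase. Its second member has a reaction energy that comes to 2.7 kcal/mol between the separate, relaxed molecules of the two sides, in electronic energy at M06-2X/def2-TZVP//B3LYP-D3(BJ)/def2-SVP in the gas phase. The final single point has a reaction energy that comes to 4.9 kcal/mol between the separate, relaxed molecules of the two sides, in electronic energy at ωB97X-D/def2-TZVP//B3LYP-D3(BJ)/def2-SVP in the gas phase.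

Back to the barrier, with each single point set against the level of the geometry. Taking them in their order again, in electronic energy in the gas phase, the change from B3LYP-D3(BJ)/def2-SVP to B3LYP/6-31G(d)//B3LYP-D3(BJ)/def2-SVP raises the barrier, counted from the separated molecules, by 7.9 kcal/mol. For the next one, in electronic energy in the gas phase, the change from B3LYP-D3(BJ)/def2-SVP to PBE0-D3(BJ)/def2-SVP//B3LYP-D3(BJ)/def2-SVP lowers the barrier, counted from the separated molecules, by 4.0 kcal/mol. Within the pair that shares a functional, in electronic energy in the gas phase, the change from B3LYP-D3(BJ)/def2-SVP to M06-2X/6-311+G(d,p)//B3LYP-D3(BJ)/def2-SVP moves the barrier, counted from the separated molecules, by 0.6 kcal/mol: the two values count as about the same. For its second member, in electronic energy in the gas phase, the change from B3LYP-D3(BJ)/def2-SVP to M06-2X/def2-TZVP//B3LYP-D3(BJ)/def2-SVP raises the barrier, counted from the separated molecules, by 3.1 kcal/mol. And for the final single point, in electronic energy in the gas phase, the change from B3LYP-D3(BJ)/def2-SVP to ωB97X-D/def2-TZVP//B3LYP-D3(BJ)/def2-SVP raises the barrier, counted from the separated molecules, by 4.8 kcal/mol.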